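The bonds to be made and broken can all be read off the labels in this drawing: `C=[C:6](C)[NH:7]N.N[CH:9]=[O:8]>>C=[C:6](C)[O:8][CH:9](N)[NH:7]N`. The steps of its class are taken from two public data sets and computed anew: those in which the same pattern of bonds between the same elements forms, breaks and changes in order.

One partner, `C=[C:6](C)[NH:7]N`, is a propene with a hydrazine unit on its middle carbon. Here C6 holds the methylene end through a double bond, carries a methyl group, and is joined to N7 through a single bond. N7 carries one hydrogen and a terminal amino nitrogen. The other partner, `N[CH:9]=[O:8]`, is formamide. Its carbon, C9, carries one hydrogen and an amino group and is double-bonded to O8.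

A synthetic chemist reads this step as a swap of partners between two molecules. N7-C6 breaks. N7-C9 forms. C6-O8 forms. C9-O8 drops to a single bond. Two bonds form, one breaks, and one changes its order, all among the same four atoms. The methylene end, the methyl group, both amino groups and every hydrogen stay on the atoms that carry them as drawn. At the saddle point, C6, N7, C9 and O8 form a ring of four atoms.

The two molecules end up as one, `C=[C:6](C)[O:8][CH:9](N)[NH:7]N`. What is new in it is the pair of bonds N7-C9 and C6-O8. C6 now bears oxygen in place of nitrogen, which makes that end of the product an enol ether. C9 now bears four single bonds, to its hydrogen, its amino group, O8 and N7.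

Geometries from B3LYP-D3(BJ)/def2-SVP; on them electronic energies in the gas phase, barriers from the separated molecules. From B3LYP/def2-SVP to B3LYP-D3(BJ)/def2-SVP this step's barrier goes from 67.0 kcal/mol to 61.3 kcal/mol: by -5.7 kcal/mol. The 121 steps of its class computed alike show -5.4 kcal/mol in the median for that change, eight of ten between -7.3 kcal/mol and -4.1 kcal/mol: this step lies inside that span. What to allow for on a next step of this class computed alike: 1.9 kcal/mol around the barrier at B3LYP/def2-SVP with the class's median added, as in eight of ten or more of these steps. On this step itself 67.0 kcal/mol with the median added gives 61.6 kcal/mol, 0.3 kcal/mol from the 61.3 kcal/mol at B3LYP-D3(BJ)/def2-SVP: within that allowance; taken as it is, the barrier at B3LYP/def2-SVP misses that at B3LYP-D3(BJ)/def2-SVP by 5.7 kcal/mol; this step is one of the 121 steps counted.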